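`CC(C)O[C:8]1=[CH:3][C@H:6](C)[S:1](=O)(=O)[CH2:5]1>>CC(C)O[C:8](/[CH:3]=[CH:6]/C)=[CH2:5].O=[S:1]=O`

`C[Si](C)(C)O[C:8]1=[CH:3][C@@H:6](C)[S:1](=O)(=O)[CH2:5]1>>C[Si](C)(C)O[C:8](/[CH:3]=[CH:6]/C)=[CH2:5].O=[S:1]=O`

As drawn, from left to right, either reaction is a cheletropic loss of sulfur dioxide from a 3-sulfolene to a diene.

The single change between the two structures is the group on C8: an isopropoxy group in the isopropoxy member, a trimethylsiloxy group in the trimethylsiloxy member, each joined to C8 through an oxygen atom. Each reactant is a five-membered ring of S1, C5, C8, C3 and C6. S1 carries two further oxygen atoms, C5 is a methylene carbon, C6 bears a hydrogen atom and a methyl group, and C3 and C8 share the double bond of the ring. In both members two bonds break, C6-S1 and C5-S1, and this opens the ring at the sulfur atom. C3-C8 drops to a single bond, while C6-C3 and C8-C5 each rise to a double bond. The changed group stands on C8, an atom outside both breaking bonds, and next to C5, which loses its bond to S1. The products are sulfur dioxide, made of S1 and its two oxygen atoms, and an open-chain diene. In the diene, C5 is a terminal methylene carbon, C8 still bears the group, and C6 still bears the methyl group.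

No structure is optimised anew for either level: the geometries are those of B3LYP-D3(BJ)/def2-SVP; a barrier means, for both members, the height above the reactant at its lowest located minimum; no lower barrier is named where the two lie within 1.0 kcal/mol; all barriers here are electronic energies in the gas phase. At B3LYP-D3(BJ)/def2-SVP, the isopropoxy member has a barrier of 17.5 kcal/mol and the trimethylsiloxy member one of 15.1 kcal/mol; the gap is 2.4 kcal/mol, and the lower barrier is the trimethylsiloxy member's. The barriers at B3LYP-D3(BJ)/def2-TZVP are 22.4 kcal/mol for the isopropoxy member and 20.0 kcal/mol for the trimethylsiloxy member, a gap of 2.4 kcal/mol with the trimethylsiloxy member as the lower. Between B3LYP-D3(BJ)/def2-SVP and B3LYP-D3(BJ)/def2-TZVP the two barriers move by +4.9 kcal/mol (the isopropoxy member) and +4.9 kcal/mol (the trimethylsiloxy member): taken as the trimethylsiloxy member's barrier less the isopropoxy member's, the gap is -2.4 kcal/mol before the change and after, the same to the tenth. With 438 pairs of 294 reactions of this class counted, a barrier's move has a median size of 4.9 kcal/mol, a gap's move one of 0.5 kcal/mol, and eight of ten gaps move by no more than 1.2 kcal/mol; of the 266 pairs whose gap is called at B3LYP-D3(BJ)/def2-SVP, the order at B3LYP-D3(BJ)/def2-TZVP is the same in 223, the reverse in none and too close to call in 43; this pair is one of those counted. As for a further pair of this class, the estimate of the gap at B3LYP-D3(BJ)/def2-TZVP is the gap at B3LYP-D3(BJ)/def2-SVP, to within 1.2 kcal/mol in eight cases of ten; a barrier by itself moves by 4.9 kcal/mol in the median, at least twice as far as a gap (0.5 kcal/mol); none of these numbers says how accurate either level is. For this pair the gap's move is 0.0 kcal/mol: within the 1.2 kcal/mol that covers eight cases of ten; the order of the two holds, with the trimethylsiloxy member the lower at B3LYP-D3(BJ)/def2-SVP as at B3LYP-D3(BJ)/def2-TZVP.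

How often such an estimate holds was counted on some computed cases of the class; for further cases it may hold less often.

On the same geometries the more reliable ωB97M-V/def2-TZVP gives barriers of 31.2 kcal/mol for the isopropoxy member and 29.4 kcal/mol for the trimethylsiloxy member.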